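Which bonds have to be made and broken in `C[Si:8](C)(C)[CH2:1][C:3](c1ccccc1)=[O:4]>>C[Si:8](C)(C)[O:4][C:3](c1ccccc1)=[CH2:1]`? Si8-O4 forms and Si8-C1 breaks. As drawn, from left to right, this step is a 1,3-shift of a silyl group from carbon to oxygen. Let us go through the left side atom by atom, and you keep the labels in front of you. The starting molecule is `C[Si:8](C)(C)[CH2:1][C:3](=[O:4])c1ccccc1`, a ketone with a phenyl ring on its carbonyl carbon, C3. What else sits on C3? The methylene carbon C1, and the oxygen O4, joined to C3 by the double bond of the carbonyl group. C1 bears two hydrogens, and its remaining bond goes to silicon. Si8 carries three methyl groups, and its fourth bond goes to C1: a trimethylsilyl group on carbon. In the reactant O4 has no partner but C3. Now the right side, `[CH2:1]=[C:3]([O:4][Si:8](C)(C)C)c1ccccc1`. What has become of the silicon? Si8 still carries its three methyl groups, but its fourth bond now goes to O4, so the trimethylsilyl group sits on oxygen. And the chain C1, C3, O4? C1-C3 rises to a double bond and C3-O4 drops to a single bond. The carbon-oxygen double bond of the left side is gone on the right, and a carbon-carbon double bond stands in its place. C1 is now a methylene end, still with its two hydrogens, and C3 still bears the phenyl ring. The product is a silyl enol ether. Count the changes with me. One bond forms and one breaks, both at Si8, and C1-C3 and C3-O4 change their order. What do the reacting atoms bear in the end? Si8 has its three methyl groups, C3 its phenyl ring, C1 its two hydrogens, and O4 nothing beyond its bonds to C3 and Si8. No hydrogen moves in this step, and no bond of the phenyl ring or the methyl groups is among those that change. Energies are electronic, at B3LYP-D3(BJ)/def2-SVP in the gas phase, counted from the minimum at the reactant end of the path; how far a bond has come means the share made of its change in Wiberg bond order between the path's two ends. 33.6 kcal/mol is the barrier, -6.4 kcal/mol the reaction energy. The saddle point has Si8-O4 at 1.97 Å (bond order 0.41) and Si8-C1 at 2.29 Å (bond order 0.36). On the mean the two forming and breaking bonds have come 55% of their way at the saddle point; the 56 steps of its class computed alike show a median of 54%, eight of ten between 52% and 55%: this step lies at the upper edge of that span, within a point of its end. Of these steps the half with a reaction energy of -7.7 kcal/mol or under has its saddle points at a median of 54%, the other half at 54%: within a point of each other: in this class the two halves do not part; this step is of the less downhill half. Beside two other classes computed alike, from the most downhill on, each with its median reaction energy and the median of how far the bonds have come at its saddle points: 57 steps of the kind a 1,3-dipolar cycloaddition of an azomethine imine to an alkyne: -58.7 kcal/mol, 24%; this step's own class, 56 steps: -7.7 kcal/mol, 54%; 51 steps of the kind a ring opening of an aziridine to an azomethine ylide: -1.2 kcal/mol, 58%. Within 2 points of the median of this step's class: there lie eight of ten or more of its steps, and so much a next step of the class has to allow for. At the more reliable ωB97M-V/def2-TZVP the median reaction energy for the ring opening of an aziridine to an azomethine ylide would be about +7 kcal/mol in place of -1.2 kcal/mol, so over half of the steps counted for it are uphill, not downhill.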